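Which bonds have to be made and broken in `[CH:5]#[N+:4][CH2-:6].FC(F)(F)c1ccc([C:9]#[CH:1])cc1>>FC(F)(F)c1ccc([C:9]2=[CH:1][CH:5]=[N:4][CH2:6]2)cc1`? Reading the labels across the arrow, C5-C1 and C6-C9 are the two new bonds, and every connection between atoms on the left is still there on the right. C5 is the carbon that bears a hydrogen at one end of the three-atom chain, and C6 is the methylene end of that chain, with N4 between them. C1 is the alkyne carbon that bears a hydrogen, and C9 carries the ring with the trifluoromethyl group. Closing both new bonds gives a five-membered ring of C9, C1, C5, N4 and C6. C1-C9, drawn triple in the alkyne, is drawn double in the product, and N4-C5 likewise goes from triple to double.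

As drawn, from left to right, this step is a 1,3-dipolar cycloaddition of a nitrile ylide to an alkyne.

What has to be known next is where any number for this step comes from. The saddle point and the minima on both sides were optimised at B3LYP-D3(BJ)/def2-SVP, and each other level here is a single point on those same structures. A careful reader then has three questions. What does a new level do to the barrier? How high is the barrier at each level? And what becomes of the reaction energy from one level to the next? To keep the counting plain, unless the sentence names something else, read every energy as electronic energy at B3LYP-D3(BJ)/def2-SVP in the gas phase and every barrier as measured from the separated molecules.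

Take the shifts before the barriers themselves. The first level to try keeps the functional of the optimisation and exchanges the basis set. In electronic energy in the gas phase, the change from B3LYP-D3(BJ)/def2-SVP to B3LYP-D3(BJ)/6-31G(d)//B3LYP-D3(BJ)/def2-SVP lowers the barrier, counted from the separated molecules, by 1.3 kcal/mol. The second level exchanges the functional and the basis set both. In electronic energy in the gas phase, the change from B3LYP-D3(BJ)/def2-SVP to ωB97X-D/def2-TZVP//B3LYP-D3(BJ)/def2-SVP raises the barrier, counted from the separated molecules, by 4.1 kcal/mol.

Those are differences, and a sceptic wants the barriers behind them, in the same order of levels. Keeping the structures of the saddle point and of the minima on both sides as B3LYP-D3(BJ)/def2-SVP gave them, the barrier in electronic energy above the separated molecules in the gas phase is 4.7 kcal/mol at B3LYP-D3(BJ)/def2-SVP, 3.4 kcal/mol at B3LYP-D3(BJ)/6-31G(d) and 8.8 kcal/mol at ωB97X-D/def2-TZVP.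

The same question can be put to the whole step, from the two starting molecules to the ring. For the level of the geometry, the calculation arrives at a -93.6 kcal/mol reaction energy between the separate, relaxed molecules of the two sides, in electronic energy at B3LYP-D3(BJ)/def2-SVP in the gas phase. The first single point delivers a -97.4 kcal/mol reaction energy between the separate, relaxed molecules of the two sides, in electronic energy at B3LYP-D3(BJ)/6-31G(d)//B3LYP-D3(BJ)/def2-SVP in the gas phase. The second single point yields a -95.8 kcal/mol reaction energy between the separate, relaxed molecules of the two sides, in electronic energy at ωB97X-D/def2-TZVP//B3LYP-D3(BJ)/def2-SVP in the gas phase.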